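Look at what sits next to the reacting atoms, and you find one short substituent on each partner, a methylene group in both cases, here in the reaction as drawn: `N#CC[N:2]=[N+:3]=[N-:1].COC[C:5]#[CH:6]>>COC[c:5]1[n:1][n:3][n:2](CC#N)[cH:6]1`. As drawn, from left to right, this step is a 1,3-dipolar cycloaddition of an azide to an alkyne.

What is the left-hand molecule? It is the azide `N#CC[N:2]=[N+:3]=[N-:1]`, a chain of three nitrogens running N2, N3, N1. As drawn, N3 carries a formal positive charge and the terminal N1 a formal negative charge. N2 bears the substituent: a methylene group that carries a cyano group.

And the right-hand molecule? It is the alkyne `[CH:6]#[C:5]COC`, with a triple bond between C5 and C6. C6 is the terminal carbon and bears a hydrogen. C5 bears a methylene group, and that methylene group carries a methoxy group.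

Which atoms meet? You pair the substituted nitrogen with the terminal carbon: N2-C6 forms. You pair the terminal nitrogen with the substituted carbon: N1-C5 forms. Two bonds form, and none breaks. Nothing leaves either molecule, and the cyano group and the methoxy group stand apart from the bonds that form.

What is new in the product? The product `COC[c:5]1[cH:6][n:2](CC#N)[n:3][n:1]1` has a five-membered ring of three nitrogens and two carbons, and its formal charges are gone. C5 bears the methylene group with the methoxy group, C6 its hydrogen, and N2 the methylene group with the cyano group.

Both barriers are electronic energies in the gas phase, counted from the separated molecules, on geometries from B3LYP-D3(BJ)/def2-SVP. Between B3LYP-D3(BJ)/def2-SVP and B3LYP-D3(BJ)/def2-TZVP this step's barrier moves by +3.6 kcal/mol: from 12.0 kcal/mol to 15.6 kcal/mol. Of its class 125 steps are computed alike: for them that move has a median of +3.6 kcal/mol, and eight of ten lie between +3.0 kcal/mol and +4.8 kcal/mol: this step lies inside that span. What to allow for on a next step of this class computed alike: 1.2 kcal/mol around the barrier at B3LYP-D3(BJ)/def2-SVP with the class's median added, as in eight of ten or more of these steps. For this step the sum is 15.6 kcal/mol and the barrier at B3LYP-D3(BJ)/def2-TZVP 15.6 kcal/mol: 0.0 kcal/mol apart, within the allowance.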